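`[H]/N=[CH:5]\[C:2](N)(N)[CH:1]=O`

At the saddle point the reacting atoms C1, C2, C5 and H5 form a ring of four atoms, and every bond that changes lies in it. The starting molecule is `[H]/N=[CH:5]\[C:2](N)(N)[CH:1]=O`. Its central carbon C2 carries two amino groups, the aldehyde carbon C1 and the imine carbon C5, and C5 in turn holds the hydrogen H5. The products are `N=[C:5]=[C:2](N)N` and `O=[CH2:1]`, formaldehyde. Reading one side against the other gives the list of events. C2-C1 breaks, which frees the aldehyde carbon from the backbone. C5-H5 breaks, and C1-H5 forms, so that the hydrogen of the imine carbon ends on the departing carbonyl carbon. C2-C5 rises to a double bond, and C5 is then doubly bonded to nitrogen on one side and to C2 on the other. One molecule thus becomes two fragments in the same step, with a hydrogen handed across the ring from C5 to C1.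

The saddle point and the minima on both sides of it were optimised once, and every further level is a single point on those structures. A convention for the energies is needed here: the level is B3LYP-D3(BJ)/def2-SVP in the gas phase and the energies are given in electronic energy, unless something else is named; a barrier is counted from the minimum at the reactant end of the path. How high is the barrier of this fragmentation at the level of the geometries, and what does the step cost between its two ends? The optimisation yields a barrier in electronic energy above the minimum at the reactant end of the path at B3LYP-D3(BJ)/def2-SVP in the gas phase that comes to 75.7 kcal/mol. For the two ends of the path the calculation gives a reaction energy of 32.5 kcal/mol in electronic energy between the minima at the two ends of the path at B3LYP-D3(BJ)/def2-SVP in the gas phase.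

What does the number become when the dispersion term is left out? The single points then show a barrier in electronic energy above the minimum at the reactant end of the path at B3LYP/def2-SVP//B3LYP-D3(BJ)/def2-SVP in the gas phase that comes to 75.1 kcal/mol. As for the term itself, at B3LYP-D3(BJ)/def2-SVP, in electronic energy, the D3(BJ) dispersion term moves the barrier, counted from the minimum at the reactant end of the path, by 0.6 kcal/mol, which counts as about the same. The corresponding energy of the step is a reaction energy of 31.7 kcal/mol in electronic energy between the minima at the two ends of the path at B3LYP/def2-SVP//B3LYP-D3(BJ)/def2-SVP in the gas phase.

Which barrier do the two remaining levels assign to the same saddle point? One of them returns a barrier in electronic energy above the minimum at the reactant end of the path at M06-2X/def2-TZVP//B3LYP-D3(BJ)/def2-SVP in the gas phase that comes to 80.1 kcal/mol. Set against the starting value, in electronic energy in the gas phase, the change from B3LYP-D3(BJ)/def2-SVP to M06-2X/def2-TZVP//B3LYP-D3(BJ)/def2-SVP raises the barrier, counted from the minimum at the reactant end of the path, by 4.4 kcal/mol. Alongside it stands a reaction energy of 33.0 kcal/mol in electronic energy between the minima at the two ends of the path at M06-2X/def2-TZVP//B3LYP-D3(BJ)/def2-SVP in the gas phase. The other level leads to a barrier in electronic energy above the minimum at the reactant end of the path at ωB97M-V/def2-TZVP//B3LYP-D3(BJ)/def2-SVP in the gas phase that comes to 80.3 kcal/mol, and with it comes a reaction energy of 35.2 kcal/mol in electronic energy between the minima at the two ends of the path at ωB97M-V/def2-TZVP//B3LYP-D3(BJ)/def2-SVP in the gas phase. For this final comparison, in electronic energy in the gas phase, the change from B3LYP-D3(BJ)/def2-SVP to ωB97M-V/def2-TZVP//B3LYP-D3(BJ)/def2-SVP raises the barrier, counted from the minimum at the reactant end of the path, by 4.6 kcal/mol.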